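`FC(F)[C:5](=[CH2:6])[N-:3][N+:9]#[C:8]c1ccccc1>>FC(F)[C:5]1=[N:3][N:9]=[C:8](c2ccccc2)[CH2:6]1`

`CC(C)[C:5](=[CH2:6])[N-:3][N+:9]#[C:8]c1ccccc1>>CC(C)[C:5]1=[N:3][N:9]=[C:8](c2ccccc2)[CH2:6]1`

One class holds both reactions shown: taken from left to right as drawn, either one is a 1,5-electrocyclisation of an N-vinyl nitrile imine.

The single change between the two structures is the group on C5: a difluoromethyl group in the difluoromethyl member, an isopropyl group in the isopropyl member. On the left-hand side of each reaction stands an open chain. C5 carries that group, a double bond to the methylene end C6, and a single bond to N3. N3 bears a negative formal charge and is joined to N9, which bears a positive one. N9 has a triple bond to C8, and C8 carries a phenyl ring. On the right-hand side stands a five-membered ring with no formal charges. Its atoms run round as C5, N3, N9, C8, C6. The new bond is C8-C6, which closes that ring. No bond is lost outright. N3-C5 rises to a double bond. C5-C6 drops to a single bond. C8-N9, a triple bond on the left-hand side, is a double bond on the right-hand side. The changed group stands directly on C5, an atom whose bonds change, on both sides of both reactions.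

Structures are not part of the comparison: reactants and products are those of B3LYP-D3(BJ)/def2-SVP, and so are the harmonic frequencies; reaction energies are ranked with their signs, the more negative being the lower, and not ranked at 1.0 kcal/mol or less apart; neither the level nor the medium changes: each number is a reaction energy at B3LYP-D3(BJ)/def2-SVP in the gas phase; a reaction energy is, for both members, the difference between the reactant and the product, each at its lowest located minimum, left-hand side subtracted from right-hand side; each free energy is that of ideal gases at 1 atm and 298.15 K.

Taken in electronic energy, the reaction energy is -38.7 kcal/mol in the difluoromethyl member's case and -39.9 kcal/mol in the isopropyl member's, so that the isopropyl member lies 1.2 kcal/mol lower.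

For the reaction energy in free energy the calculation returns -35.1 kcal/mol for the difluoromethyl member and -36.4 kcal/mol for the isopropyl member, so that the isopropyl member lies 1.3 kcal/mol lower.

On paper, the isopropyl member's reaction forwards and the difluoromethyl member's backwards add up to an exchange, whose energy is the isopropyl member's reaction energy less the difluoromethyl member's.

The step from electronic energy to free energy changes the reaction energy of the difluoromethyl member by +3.6 kcal/mol and that of the isopropyl member by +3.5 kcal/mol; with its sign, the difference is -1.2 kcal/mol before and -1.3 kcal/mol after the change, 0.1 kcal/mol apart.

From 59 reactions of this class 86 pairs were formed and counted: this change of the kind of energy shifts a reaction energy by 3.6 kcal/mol and the difference within a pair by 0.3 kcal/mol, median sizes; in eight pairs out of ten the difference changes by at most 0.7 kcal/mol; ranking is possible in electronic energy for 54 pairs: in free energy the ranking comes out the same in 49, opposite in none, too close to call in 5; this pair is one of the pairs counted for the class.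

If a pair is a new one of this class, take the difference in free energy to be its value in electronic energy: within 0.7 kcal/mol of that value eight times out of ten; the ranking is kept in 49 of 54 ranked pairs; for a single reaction energy the median shift is 3.6 kcal/mol: at least twice a difference's 0.3 kcal/mol; whether the harmonic treatment is right in itself, these counts do not say.

In this pair the difference changes by 0.1 kcal/mol, within the rule's 0.7 kcal/mol; the ranking is the same both times: the isopropyl member lies lower in electronic energy and in free energy.

How often such an estimate holds was counted on some computed cases of the class; for further cases it may hold less often.

The electronic reaction energies are better taken from ωB97M-V/def2-TZVP, which on the same geometries gives -50.5 kcal/mol for the difluoromethyl member and -51.3 kcal/mol for the isopropyl member.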